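`C[SiH2:1][CH2:9]/[CH:6]=[CH:2]/c1ccc(F)cc1>>C[SiH2:1][C@H:2](c1ccc(F)cc1)[CH:6]=[CH2:9]`

`C[SiH2:1][CH2:9]/[CH:6]=[CH:2]/Br>>C[SiH2:1][C@H:2](Br)[CH:6]=[CH2:9]`

As drawn, from left to right, either reaction is a 1,3-silyl shift of an allylsilane.

The single change between the two structures is the group on C2: the 4-fluorophenyl member has a benzene ring there, bonded to C2 through one ring carbon and bearing fluorine on the ring carbon opposite, and the bromo member has a bromine atom. Everything else in the two reactants is the same. The silicon atom Si1 carries a methyl group and two hydrogens and is bonded to the methylene carbon C9. C9 is bonded to C6, and C6 is joined by a double bond to C2, which holds one hydrogen besides the changed group. In both reactions the silicon passes from one end of this three-carbon chain to the other: Si1-C2 forms and Si1-C9 breaks. In the same step, C6-C2 drops to a single bond and C9-C6 rises to a double bond. The changed group stays on C2, the atom that gains the bond to silicon. In each product, C2 is a saturated carbon bearing Si1, one hydrogen, the changed group and C6, and C6 and C9 make up a terminal vinyl group.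

Which barrier is the lower is said only for gaps over 1.0 kcal/mol; either member's barrier starts from the reactant at its lowest located minimum; the barriers are given in electronic energy, in the gas phase; no structure is optimised anew for either level: the geometries are those of B3LYP-D3(BJ)/def2-SVP.

At B3LYP/def2-SVP the calculation gives 49.9 kcal/mol for the 4-fluorophenyl member and 54.4 kcal/mol for the bromo member; the 4-fluorophenyl member's is the lower by 4.5 kcal/mol.

At B3LYP-D3(BJ)/def2-SVP one finds a barrier of 47.9 kcal/mol for the 4-fluorophenyl member and of 52.6 kcal/mol for the bromo member, a gap of 4.7 kcal/mol with the 4-fluorophenyl member as the lower.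

The 4-fluorophenyl member's barrier moves by -2.0 kcal/mol from B3LYP/def2-SVP to B3LYP-D3(BJ)/def2-SVP, the bromo member's by -1.8 kcal/mol; taken as the bromo member's barrier less the 4-fluorophenyl member's, the gap is +4.5 kcal/mol at B3LYP/def2-SVP and +4.7 kcal/mol at B3LYP-D3(BJ)/def2-SVP, a move of 0.2 kcal/mol.

Among 245 counted pairs that 186 reactions of the class form, a single barrier moves by a median of 2.0 kcal/mol, the gap of a pair by a median of 0.4 kcal/mol, signs left aside; eight of ten gaps stay within 0.8 kcal/mol; the order that is called at B3LYP/def2-SVP, in 158 pairs, stands at B3LYP-D3(BJ)/def2-SVP in 145, is turned round in none and is too close to call in 13; the count takes in this pair too.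

Turning to a further pair of the class, the gap at B3LYP-D3(BJ)/def2-SVP is usually found within 0.8 kcal/mol of the gap at B3LYP/def2-SVP; a single barrier is another matter: its median move, 2.0 kcal/mol, is at least twice the gap's, 0.4 kcal/mol; what is counted is what the change of level does to a pair's gap, not the error of either level.

Worked on this pair: a move of 0.2 kcal/mol, within the allowance of 0.8 kcal/mol; and the order stands: the lower barrier is the 4-fluorophenyl member's at B3LYP/def2-SVP and at B3LYP-D3(BJ)/def2-SVP.

How often such an estimate holds was counted on some computed cases of the class; for further cases it may hold less often.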